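`C[c:10]1[n:9][n:7][cH:8][n:4][n:1]1.C1CC1[CH:6]=[CH2:5]>>C[C@@:10]12[N:9]=[N:7][C@@H:8]([N:4]=[N:1]1)[CH2:5][C@H:6]2C1CC1`

`C[c:10]1[n:9][n:7][cH:8][n:4][n:1]1.CC(=O)N[CH:6]=[CH2:5]>>CC(=O)N[C@@H:6]1[C@:10]2(C)[N:9]=[N:7][C@@H:8]([N:4]=[N:1]2)[CH2:5]1`

The two reactions drawn here belong to one class: read from left to right, each is a Diels-Alder reaction of an azine with an alkene or allene.

The cyclopropyl member and the acetamido member share one azine, a tetrazine: a six-membered ring of four nitrogen atoms, N1, N4, N7 and N9, and two carbon atoms, C8 and C10. C8 bears a hydrogen atom and C10 a methyl group. Each member also has a terminal alkene, with a methylene end C5 and a substituted carbon C6. In both reactions two bonds form, C10-C6 and C8-C5, and no bond breaks as drawn. C6-C5 drops to a single bond. N1-N4 and N9-N7 each rise to a double bond, and C10-N1, C10-N9, N4-C8 and N7-C8 each drop to a single bond. The one group that is changed stands on C6, an atom that gains a bond: a cyclopropyl ring joined through one of its carbon atoms in the cyclopropyl member, an acetamido group joined through its nitrogen atom in the acetamido member. Each product is a bicyclic compound with C10 and C8 as bridgeheads, linked by three two-atom bridges: N9-N7, N1-N4 and C6-C5. The two nitrogen bridges are drawn with double bonds, and C6 carries the changed group next to the methyl-bearing C10.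

Both kinds of energy are computed on one set of geometries, optimised at B3LYP-D3(BJ)/def2-SVP, with the harmonic frequencies from there; the two barriers have the same kind of zero: the separated molecules; all barriers here come from one level, B3LYP-D3(BJ)/def2-SVP, in the gas phase; two barriers that lie 1.0 kcal/mol or less apart count as too close to call; a free energy here means 298.15 K and an ideal gas at 1 atm for every molecule; at the saddle point the two molecules move as one: of two molecules' translation and rotation only one molecule's is left, and the free energy counts that loss where the electronic energy does not.

In electronic energy the calculation gives 10.0 kcal/mol for the cyclopropyl member and 8.9 kcal/mol for the acetamido member; between the two lies a gap of 1.1 kcal/mol, the acetamido member being the lower.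

The cyclopropyl member's barrier stands at 26.5 kcal/mol and the acetamido member's at 24.8 kcal/mol in free energy; the acetamido member's is the lower by 1.7 kcal/mol.

Between electronic energy and free energy the two barriers move by +16.5 kcal/mol (the cyclopropyl member) and +15.9 kcal/mol (the acetamido member); with its sign, as the acetamido member's barrier less the cyclopropyl member's, the gap reads -1.1 kcal/mol and then -1.7 kcal/mol: a move of 0.6 kcal/mol.

With 319 pairs of 277 reactions of this class counted, the sizes of the moves have these medians: 15.9 kcal/mol for a barrier, 0.6 kcal/mol for a gap; for eight of ten gaps the move is 1.1 kcal/mol or less; the order that is called in electronic energy, in 193 pairs, stands in free energy in 157, is turned round in none and is too close to call in 36; the class's count takes in this pair too.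

For a further pair of this class, the gap in free energy is usually found within 1.1 kcal/mol of the gap in electronic energy; the barriers themselves move at least twice as far: 15.9 kcal/mol in the median against 0.6 kcal/mol; these numbers leave aside how near the harmonic treatment comes to the truth.

For this pair the gap's move is 0.6 kcal/mol: within the 1.1 kcal/mol that covers eight cases of ten; and the order stands: the lower barrier is the acetamido member's in electronic energy and in free energy.

How often such an estimate holds was counted on some computed cases of the class; for further cases it may hold less often.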